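`C/[N+:4]([CH2-:9])=[CH:2]\C#N.C[CH:7]=[CH2:1]>>C[N:4]1[CH2:9][CH2:1][C@H:7](C)[C@H:2]1C#N`

`C/[N+:4]([CH2-:9])=[CH:2]\C#N.CC(=O)N[CH:7]=[CH2:1]>>CC(=O)N[C@@H:7]1[C@@H:2](C#N)[N:4](C)[CH2:9][CH2:1]1`

The pair shown is made of two reactions of a single class: from left to right as drawn, a 1,3-dipolar cycloaddition of an azomethine ylide to an alkene each time.

Single change between the two: the group on C7 is methyl in the methyl member and acetamido in the acetamido member, where it is attached to C7 through its nitrogen. Left-hand side, each time: two molecules. One is the ylide, the same in both members, with a methyl group and a positive charge on N4, a methylene end at C9 carrying the negative charge, and a cyano group on C2. N4 is double-bonded to that cyano-bearing carbon. The other molecule is the alkene, whose double bond is C7-C1, with C1 as its methylene end. Right-hand side, each time: one molecule, a five-membered ring with one nitrogen in it. Two bonds form, the same two in both members: C2-C7 and C9-C1. C7-C1 drops to a single bond. The double bond from N4 to its cyano-bearing neighbour is single on the right, and both formal charges are gone. The changed group sits directly on an atom whose bonds change, on both sides: on the alkene carbon C7 on the left, on the ring carbon C7 on the right.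

The structures of reactants and products were optimised once, in the gas phase, and both media use them; a difference of 1.0 kcal/mol or less is too close to call; above that, the lower reaction energy is the more negative or less positive one; only the medium changes; the reaction energies stay electronic and at B3LYP-D3(BJ)/def2-SVP; either member's reaction energy is a difference between the separate, relaxed molecules of the two sides: right-hand side less left-hand side. In the gas phase, -57.7 kcal/mol is computed as the reaction energy of the methyl member, -54.3 kcal/mol as that of the acetamido member; the difference comes to 3.4 kcal/mol, and the lower value belongs to the methyl member. The methyl member has a reaction energy of -52.8 kcal/mol in a conductor-like polarizable continuum model of acetonitrile, the acetamido member one of -48.7 kcal/mol; the two differ by 4.1 kcal/mol, with the methyl member the lower. The acetamido member's reaction energy less the methyl member's equals the energy of an exchange on paper, in which the acetamido member's reaction runs forwards and the methyl member's backwards. The shifts from the gas phase to the conductor-like model of acetonitrile are +4.9 kcal/mol (the methyl member) and +5.6 kcal/mol (the acetamido member); the difference between the two changes by 0.7 kcal/mol, from +3.4 kcal/mol to +4.1 kcal/mol. From 354 reactions of this class 381 pairs were formed and counted: 0.5 kcal/mol is the median size of a difference's change, 4.3 kcal/mol that of a reaction energy's shift; in eight pairs out of ten the change is 1.0 kcal/mol or less; a lower member is named in the gas phase in 298 pairs; in the conductor-like model of acetonitrile that member stays lower in 280, gives way in none, and the call is too close in 18; that count includes this pair. If the pair is a new one of this class, the difference in the gas phase serves as the estimate in the conductor-like model of acetonitrile, to within 1.0 kcal/mol eight times out of ten; the lower member stays the lower in 280 of 298 pairs that can be ranked; single reaction energies are shifted at least twice as much, 4.3 kcal/mol against 0.5 kcal/mol in the median; the 1.0 kcal/mol reflects how the differences scatter, not how accurate the continuum model is. Carried over unchanged, this pair's difference would be off by 0.7 kcal/mol, within the 1.0 kcal/mol allowed; in the gas phase as in the conductor-like model of acetonitrile, the lower reaction energy belongs to the methyl member.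

How often such an estimate holds was counted on some computed cases of the class; for further cases it may hold less often.

With the geometries unchanged, a better level, ωB97M-V/def2-TZVP, gives gas-phase reaction energies of -65.2 kcal/mol for the methyl member and -62.6 kcal/mol for the acetamido member.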